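On seeing the two structures the forecaster thought of the azide end of the left-hand one. The step as drawn is `CCCc1ccc(/[N:6]=[C:5](\C)[N:3]=[N+:7]=[N-:1])cc1>>CCCc1ccc(-[n:6]2[c:5](C)[n:3][n:7][n:1]2)cc1`.

The step drawn here, read from left to right, is an azide-tetrazole ring closure.

What joins what? In the reactant, C5 carries a methyl group, a double bond to N6 and a single bond to N3, and N3, N7 and N1 form the azide chain. N6 bears the benzene ring that also carries the propyl group. The product holds a five-membered ring of one carbon and four nitrogens. N6-N1 is the new bond, and none breaks.

What should the closure cost? The forecaster pictured the lone pair on N6 attacking N1 while the azide bends. It expected the aryl group on N6 to reduce the availability of that lone pair slightly. It expected the methyl group on C5 to help a little by raising electron density in the nitrogen-carbon-nitrogen fragment. The propyl group was expected to play no part. From these thoughts the forecaster guessed a figure for the barrier.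

Where should the saddle point lie on the way to the ring? The forecaster judged the step strongly exothermic. It reasoned that the transition state should therefore come early with the forming bond still long. It expected N6 and N1 to stand well beyond the final ring bond at that point and still close enough for orbital overlap. It expected the electronic reorganization into the ring to trail the approach of the two atoms.

What does the step release? What follows is electronic energy at ωB97M-V/def2-TZVP on geometries from B3LYP-D3(BJ)/def2-SVP in the gas phase wherever nothing else is named, with each barrier counted from the minimum at the reactant end of the path. Between the two ends the calculation places a -18.8 kcal/mol reaction energy in electronic energy between the minima at the two ends of the path at ωB97M-V/def2-TZVP//B3LYP-D3(BJ)/def2-SVP in the gas phase.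

How high is the climb? With the saddle point and the minima on both sides kept as optimised at B3LYP-D3(BJ)/def2-SVP, the barrier in electronic energy above the minimum at the reactant end of the path in the gas phase comes to 13.9 kcal/mol at B3LYP-D3(BJ)/def2-SVP, 16.4 kcal/mol at M06-2X/6-311+G(d,p), 15.0 kcal/mol at ωB97X-D/6-311+G(d,p), 15.4 kcal/mol at ωB97X-D/def2-SVP and 14.7 kcal/mol at ωB97M-V/def2-TZVP. The blind forecast of 16.0 kcal/mol for the barrier in electronic energy above the minimum at the reactant end of the path at ωB97M-V/def2-TZVP//B3LYP-D3(BJ)/def2-SVP in the gas phase lies 1.3 kcal/mol over the calculated value and counts as a hit.

What does a surrounding continuum do to that climb? Going from the gas phase to a conductor-like polarizable continuum model of acetonitrile at B3LYP-D3(BJ)/def2-SVP, in electronic energy, moves the barrier, counted from the minimum at the reactant end of the path, by 0.7 kcal/mol, which counts as about the same. In a second treatment of the same medium, going from the gas phase to the SMD (solvation model based on density) continuum model of acetonitrile at B3LYP-D3(BJ)/def2-SVP, in electronic energy, lowers the barrier, counted from the minimum at the reactant end of the path, by 1.3 kcal/mol.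

How far apart do N6 and N1 stand? Where the path ends, the new ring bond shows an N6-N1 distance of 1.36 Å at the product end of the path. Back at the saddle point, the optimised structure has an N6-N1 distance of 2.17 Å at the transition state. The forecast of 2.00 Å for N6-N1 is 0.17 Å shorter than the calculated value.

Bond orders are Wiberg bond orders in the IAO basis and charges are IAO charges, at B3LYP-D3(BJ)/def2-SVP. What has happened to the charges by the saddle point? The path starts with -0.32 e on N6 at the reactant end of the path and -0.12 e on N1. The saddle point has -0.24 e on N6 at the transition state and -0.07 e on N1.

How far have the bonds come at that point? The new bond shows a bond order of 0.32 for N6-N1, and N6-N1 has covered 24% of the way to its product bond order. Around the ring, the same structure shows a bond order of 1.14 for C5-N3, a bond order of 1.68 for N6-C5 and a bond order of 2.21 for N7-N1. Along the path the bonds change in one stage. The blind forecast that the transition state would be early holds: the transition state is early.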